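The bonds to be made and broken in this step carry the atom labels of the reaction as drawn: `C[C:6](N)=[N+:4]=[CH-:3].C[CH3:2]>>C[C:6](N)([N:4]=[CH2:3])[CH2:2]C`. The bonds that change in this step: a carbon-carbon bond forms, a carbon-hydrogen bond forms, a carbon-hydrogen bond breaks and a carbon-nitrogen double bond becomes a single bond; the members of its class, steps that start from two molecules, drawn from a public data set and recomputed here, share this pattern. Of a structure only the changing bonds, and which of them have an atom in common, decide on membership; 9 non-hydrogen atoms is the largest member's size. Two molecules enter. One is a neutral open chain of three heavy atoms, C6, N4 and C3, linked by two consecutive double bonds, with a formal positive charge on N4 and a formal negative charge on C3. C6 carries a methyl group and an amino group; C3 carries one hydrogen. The other molecule is ethane, in which C2 carries three hydrogens, H2 among them, and a methyl group. Two bonds form and one breaks. C2-H2 breaks and C3-H2 forms, which places H2 on the chain end C3. C6-C2 forms at the other chain end, and C6-N4 drops to a single bond. The drawn product is one neutral molecule that carries neither formal charge. Its new carbon-carbon bond puts an ethyl group on C6, which now bears four substituents: the methyl group, the amino group, the ethyl group and N4. C3 now bears two hydrogens and is a methylene end on N4. The two barriers told here count from the separated molecules; in this class two molecules meet at the saddle point; all at B3LYP-D3(BJ)/def2-SVP, geometries and harmonic frequencies too, as ideal gases at 298.15 K and 1 atm each. To the electronic barrier are added the changes in zero-point energy and thermal enthalpy and the entropy term, which is minus the temperature times the change in entropy. This step's barrier: 28.6 kcal/mol in electronic energy, 38.2 kcal/mol in free energy; the correction is +9.6 kcal/mol. At the saddle point the two partners travel and tumble as one body; the free motion that is lost shows in the entropy term, +11.3 kcal/mol by itself. Among 47 steps of this class the correction runs from +8.0 kcal/mol to +11.7 kcal/mol in four cases of five, with +9.7 kcal/mol as its median; the step told here lies inside that range. With only the electronic barrier of a further step in hand: add 9.7 kcal/mol, keep 2.0 kcal/mol as margin; at least four of five counted steps lay inside. Here: 28.6 kcal/mol plus 9.7 kcal/mol makes 38.3 kcal/mol, against 38.2 kcal/mol computed: 0.1 kcal/mol apart, inside the margin.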